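Let us start with what sits on the reacting atoms. In `[CH2:9]=[N+:4]([O-:2])CC(=O)OC`, N4 carries a formal positive charge and O2 a formal negative charge. C9 is an unsubstituted methylene end, and a methyl ester group is tied to N4 through one methylene. In `C/[CH:6]=[CH:7]/OC`, C7 bears a methoxy group and C6 bears a methyl group. On the board we write `COC(=O)C[N+:4](=[CH2:9])[O-:2].CO/[CH:7]=[CH:6]/C>>COC(=O)C[N:4]1[CH2:9][C@H:6](C)[C@@H:7](OC)[O:2]1`.

As drawn, from left to right, this step is a 1,3-dipolar cycloaddition of a nitrone to an alkene.

Two bonds form, C9-C6 and O2-C7. C9-N4 drops to a single bond, and C6-C7 drops to a single bond. The product carries a five-membered ring.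

From the structures one would expect the methoxy group on C7 to push electron density toward C6. The forecaster reasoned that C9 would be the electrophilic end of the dipole. The ester group should help slightly, and the methyl group on C6 should help as well. The forecaster reasoned that an unsubstituted C9 would keep the barrier on the low side. For the overall energy, the forecaster reasoned that two pi bonds would give way to two sigma bonds. It concluded that the step would run strongly downhill in electronic energy.

Now we turn to the calculation. Unless something else is named, barriers are counted from the separated molecules and given in electronic energy, in the gas phase, at ωB97M-V/def2-TZVP//B3LYP-D3(BJ)/def2-SVP. The calculation locates an endo transition state, its reacting atoms in a ring of five, with a barrier that comes to 10.7 kcal/mol above the separated molecules, in electronic energy at ωB97M-V/def2-TZVP//B3LYP-D3(BJ)/def2-SVP in the gas phase. Endo and exo go by the alkene's methyl group here, and not by its ether group. The blind forecast of 12.5 kcal/mol for the barrier in electronic energy above the separated molecules at ωB97M-V/def2-TZVP//B3LYP-D3(BJ)/def2-SVP in the gas phase turned out 1.8 kcal/mol too high, which counts as a hit.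

Let us keep this saddle point and change the kind of energy. Zero-point energy brings us to a barrier that comes to 11.9 kcal/mol above the separated molecules, in electronic energy with zero-point energy at ωB97M-V/def2-TZVP//B3LYP-D3(BJ)/def2-SVP in the gas phase. Enthalpy gives a barrier that comes to 11.4 kcal/mol above the separated molecules, in enthalpy at ωB97M-V/def2-TZVP//B3LYP-D3(BJ)/def2-SVP in the gas phase. Free energy gives a barrier that comes to 24.6 kcal/mol above the separated molecules, in free energy (harmonic, 1 atm) at ωB97M-V/def2-TZVP//B3LYP-D3(BJ)/def2-SVP in the gas phase.

Grimme's treatment of low modes gives each vibration an entropy between that of a harmonic oscillator and that of a free rotor, the softer the vibration the closer to the rotor, while zero-point energy and enthalpy stay harmonic. With that treatment we write down a barrier that comes to 25.4 kcal/mol above the separated molecules, in free energy (low modes after Grimme, 1 atm) at ωB97M-V/def2-TZVP//B3LYP-D3(BJ)/def2-SVP in the gas phase. The other standard state gives a barrier that comes to 22.7 kcal/mol above the separated molecules, in free energy (harmonic, 1 M) at ωB97M-V/def2-TZVP//B3LYP-D3(BJ)/def2-SVP in the gas phase. Our last entry in this column is a barrier that comes to 23.5 kcal/mol above the separated molecules, in free energy (low modes after Grimme, 1 M) at ωB97M-V/def2-TZVP//B3LYP-D3(BJ)/def2-SVP in the gas phase.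

Next we hold the geometries still and vary the level. Side by side, with the saddle point and the minima on both sides kept as optimised at B3LYP-D3(BJ)/def2-SVP, the barrier in electronic energy above the separated molecules in the gas phase comes to 5.1 kcal/mol at B3LYP-D3(BJ)/def2-SVP, 4.9 kcal/mol at B3LYP-D3(BJ)/6-31G(d), 11.7 kcal/mol at M06-2X/def2-TZVP, 8.0 kcal/mol at ωB97X-D/def2-SVP and 10.7 kcal/mol at ωB97M-V/def2-TZVP. Measured against the level of the geometries, going from B3LYP-D3(BJ)/def2-SVP to B3LYP-D3(BJ)/6-31G(d)//B3LYP-D3(BJ)/def2-SVP, in electronic energy in the gas phase, moves the barrier, counted from the separated molecules, by 0.2 kcal/mol: the two values count as about the same. Likewise, going from B3LYP-D3(BJ)/def2-SVP to ωB97X-D/def2-SVP//B3LYP-D3(BJ)/def2-SVP, in electronic energy in the gas phase, raises the barrier, counted from the separated molecules, by 2.9 kcal/mol. Finally, going from B3LYP-D3(BJ)/def2-SVP to M06-2X/def2-TZVP//B3LYP-D3(BJ)/def2-SVP, in electronic energy in the gas phase, raises the barrier, counted from the separated molecules, by 6.6 kcal/mol.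

Where does the step lead? The step has a reaction energy that comes to -37.0 kcal/mol between the minima at the two ends of the path, in electronic energy at ωB97M-V/def2-TZVP//B3LYP-D3(BJ)/def2-SVP in the gas phase. We find a reaction energy that comes to -29.9 kcal/mol between the minima at the two ends of the path, in electronic energy at B3LYP-D3(BJ)/def2-SVP in the gas phase. We also note a reaction energy that comes to -42.4 kcal/mol between the separate, relaxed molecules of the two sides, in electronic energy at ωB97M-V/def2-TZVP//B3LYP-D3(BJ)/def2-SVP in the gas phase. The blind forecast of -31.0 kcal/mol for the reaction energy in electronic energy between the separate, relaxed molecules of the two sides at ωB97M-V/def2-TZVP//B3LYP-D3(BJ)/def2-SVP in the gas phase turned out 11.4 kcal/mol too high.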